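`CO[B:2](OC)[CH2:9][C:5]#[CH:6].COC[CH:7]=[O:8]`

Keep the ring in view: six reacting atoms, B2, C9, C5, C6, C7 and O8. The reaction as drawn: `CO[B:2](OC)[CH2:9][C:5]#[CH:6].COC[CH:7]=[O:8]>>COC[C@@H:7]([CH:6]=[C:5]=[CH2:9])[O:8][B:2](OC)OC`. The step drawn here, read from left to right, is a propargylboration of an aldehyde, in which the far end of the triple bond takes the carbonyl carbon over a ring of six.

Left side, two molecules. The boron partner, `[CH:6]#[C:5][CH2:9][B:2](OC)OC`, is a dimethyl propargylboronate. Its B2 carries two methoxy groups and is bonded to C9, a methylene carbon. C9 is attached to C5 of the alkyne, and C6 is the terminal alkyne carbon, with one hydrogen on it. The other partner, `COC[CH:7]=[O:8]`, is methoxyacetaldehyde: C7 is the carbonyl carbon, O8 the carbonyl oxygen, and a methoxymethyl group sits on C7. Neither molecule carries a formal charge.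

Right side, one molecule: `[CH2:9]=[C:5]=[CH:6][C@H:7](COC)[O:8][B:2](OC)OC`, a borate ester with an allene on its carbon chain, also free of formal charge. Two sigma bonds are new here: C6-C7 forms between the alkyne end and the carbonyl carbon, and B2-O8 forms between boron and the carbonyl oxygen. C9-B2 breaks. Among the drawn multiple bonds, C5-C9 rises to a double bond, C6-C5 drops from a triple to a double bond, and O8-C7 drops to a single bond. C9 is now the methylene end of the allene. B2 has three oxygens on it. C7 is drawn with a defined configuration in the product.

Throughout this class two molecules become one; energies, geometries and harmonic frequencies alike come from B3LYP-D3(BJ)/def2-SVP, gas phase; both reaction energies are taken between the separate, relaxed molecules of the two sides, the reactant side's energy being taken off the product side's. This step's reaction energy: -51.0 kcal/mol in electronic energy, -47.5 kcal/mol with zero-point energy; the correction is +3.5 kcal/mol. The correction is a change in zero-point energy, the energy that every vibration keeps even at absolute zero: two molecules end as one, so free motion has turned into further vibrations, and the product side holds more zero-point energy. Class aside, over 22,029 computed steps in which two molecules become one, none larger than 28 non-hydrogen atoms, the correction has a median of +4.5 kcal/mol, and four in five lie between +3.4 kcal/mol and +5.6 kcal/mol; for a step whose class is not counted, that gives: electronic reaction energy plus 4.5 kcal/mol, margin 1.1 kcal/mol. That count is mostly of cycloadditions, though, and a whole class of any kind can lie outside its margin. For the 34 steps counted in this class alone the correction has a median of +3.6 kcal/mol and spans +3.1 kcal/mol to +4.2 kcal/mol in four cases of five; this step lies inside that range. The class's rule gives a further step's reaction energy with zero-point energy as its electronic reaction energy plus 3.6 kcal/mol, give or take 0.6 kcal/mol, that range's farthest reach from its median; it is the correction's spread that the margin measures: how accurate the reaction energy is at this level is another matter. Worked on this step, the rule by the count of molecules gives -46.5 kcal/mol; computed: -47.5 kcal/mol; 1.0 kcal/mol apart, inside the count's margin of 1.1 kcal/mol. Worked with the class's median, -51.0 kcal/mol plus 3.6 kcal/mol comes to -47.4 kcal/mol, 0.1 kcal/mol from the computed -47.5 kcal/mol, inside the class's margin of 0.6 kcal/mol; here the class's rule comes nearer.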